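Which bonds change in this step, and how high is its barrier? In `[CH:8]#[N+:9][NH-:7].CC(C)C[CH:4]=[CH2:6]>>CC(C)C[C@H:4]1[NH:7][N:9]=[CH:8][CH2:6]1`, C8 and N7 each carry one hydrogen, C6 is a methylene end, and C4 carries one hydrogen and an isobutyl group. As drawn, from left to right, this step is a 1,3-dipolar cycloaddition of a nitrile imine to an alkene. The nitrile imine is a chain of three heavy atoms: C8 is triply bonded to N9, which bears the positive charge, and N7, bonded to N9, bears the negative charge. The alkene has its double bond between C4 and C6. Two bonds form: C8-C6 joins one end of the chain to the methylene end, and N7-C4 joins the other end of the chain to the substituted carbon. C8-N9 drops to a double bond, and C6-C4 drops to a single bond. The product is an uncharged five-membered ring, in which C4 is a stereocentre bearing the isobutyl group. Gas phase, electronic energies, barriers from the separated molecules; the geometries come from B3LYP-D3(BJ)/def2-SVP. +2.2 kcal/mol: by so much this step's barrier moves from B3LYP-D3(BJ)/def2-SVP, 4.8 kcal/mol, to B3LYP-D3(BJ)/def2-TZVP, 7.0 kcal/mol. The class's own record, 175 steps computed alike: a median move of +2.6 kcal/mol, eight of ten from +2.1 kcal/mol to +3.9 kcal/mol: this step lies inside that span. For a next step of this class computed alike, add the class's median to its barrier at B3LYP-D3(BJ)/def2-SVP and allow 1.3 kcal/mol either way for the barrier at B3LYP-D3(BJ)/def2-TZVP: of the steps counted, eight of ten or more bear that out. On this step itself the barrier at B3LYP-D3(BJ)/def2-SVP lies 2.2 kcal/mol from the one at B3LYP-D3(BJ)/def2-TZVP; the median added brings it to 7.4 kcal/mol, 0.4 kcal/mol away: within the allowance. This step belongs to the 175 steps counted.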